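Let us begin with what the forecaster has in front of it: the two drawn molecules, the drawn product, the list of bonds that change, and the method. What it lacks is every number; no energy, no length, no bond order. We put the same structures up on the board. Here partner A is `[O:4]=[C:3]=[CH:8][C:2](=[O:5])Br`, which bears C2, C3, O4, O5 and C8, and partner B is `C[C:1](=[O:9])C(F)(F)F`, which bears C1 and O9. The product is `C[C@@]1(C(F)(F)F)OC(=O)C=C(Br)O1`, a six-membered ring with two oxygen atoms in it.

We read the connectivity off the drawing. In partner A the chain runs O5, C2, C8, C3, with O4 at the end of the cumulated unit and bromine on C2. In partner B the carbonyl carbon C1 bears a methyl group and a trifluoromethyl group, and O9 is its oxygen. Two bonds form, O5-C1 and C3-O9, and none breaks. On the drawing, C2-C8 rises to a double bond. O5-C2 drops to a single bond, C8-C3 drops to a single bond, and C1-O9 drops to a single bond.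

Now the forecast. The forecaster reasoned that C3 should be the most electrophilic site of partner A, since it carries the cumulated oxygen. It reasoned that O9 should be the natural nucleophile of partner B, even with the trifluoromethyl group beside it. The forecaster concluded that C3-O9 would be the shorter contact at the saddle point. For the other contact the forecaster judged O5 to be a weak nucleophile, and it thought that the bromine on C2 would weaken it further. It expected the electrophilic C1 to keep O5-C1 engaged but long. With one bond advanced and the other trailing, the forecaster guessed a central transition state. On the energy, the forecaster argued that a reactive partner A would face weak oxygen nucleophiles on both sides, so it expected a barrier of middling height above the complex.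

We turn to the optimised saddle point, and to geometry before anything else. The contact at the ketene carbon comes out as C3-O9 at 1.85 Å at the transition state. The forecast of 1.85 Å for C3-O9 was exactly right, which counts as a hit. The other new contact is O5-C1 at 2.07 Å. For this distance, the forecast of 2.25 Å for O5-C1 was 0.18 Å too long. As a yardstick for both we write underneath what they become in the ring: O5-C1 at 1.44 Å at the product end of the path and C3-O9 at 1.39 Å.

Lengths say where the atoms are; we also want to know how much bonding is there. A word on definitions: bond orders are Wiberg bond orders in the IAO basis and charges are IAO charges, at B3LYP-D3(BJ)/def2-SVP. In these terms C3-O9 has covered 38% of the way to its product bond order at the transition state, and O5-C1 has covered 25% of the way to its product bond order. The calculation condenses this into one figure: the two forming bonds have made 31% of their change in bond order on average. The skeleton of partner A at the same point shows C2-C8 with a bond order of 1.29 and C8-C3 with a bond order of 1.36. About the course of the path, the path runs in two stages through a single transition state, with no minimum between them. On the position of the saddle point along that path, the blind forecast that the transition state would be central does not hold: the transition state is early.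

That leaves the height. Before we write any energy on the board, the convention: the level is ωB97M-V/def2-TZVP//B3LYP-D3(BJ)/def2-SVP in the gas phase and the energies are given in free energy (low modes after Grimme, 1 atm), unless something else is named; a barrier is counted from the complex of the two partners. From one end of the path to the other we have a reaction energy of -6.9 kcal/mol in free energy (low modes after Grimme, 1 atm) between the minima at the two ends of the path at ωB97M-V/def2-TZVP//B3LYP-D3(BJ)/def2-SVP in the gas phase. The climb itself comes out as a 16.4 kcal/mol barrier in free energy (low modes after Grimme, 1 atm) above the complex of the two partners at ωB97M-V/def2-TZVP//B3LYP-D3(BJ)/def2-SVP in the gas phase. The blind forecast of 18.0 kcal/mol for the barrier in free energy (low modes after Grimme, 1 atm) above the complex of the two partners at ωB97M-V/def2-TZVP//B3LYP-D3(BJ)/def2-SVP in the gas phase was 1.6 kcal/mol too high, which counts as a hit.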